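In `[CH:1]#[N+:5][NH-:3].CN(C)C(=O)[C:2](C)=[CH2:8]>>CN(C)C(=O)[C@@:2]1(C)[NH:3][N:5]=[CH:1][CH2:8]1`, the bonds that have to be made are C1-C8 and N3-C2, and none has to break outright. The step drawn here, read from left to right, is a 1,3-dipolar cycloaddition of a nitrile imine to an alkene. The nitrile imine is a chain of three atoms: C1 carries one hydrogen and is triply bonded to N5, which bears a formal positive charge, and N5 is singly bonded to N3, which carries one hydrogen and a formal negative charge. The alkene has a methylene end, C8, and a substituted end, C2, which carries a methyl group and the dimethylamide group, the latter attached through its carbonyl carbon. C8-C2 drops to a single bond, and C1-N5 is drawn double in the product. The product is a five-membered ring with no formal charges, in which C2 is a stereocentre drawn in one configuration. In that ring, N3 stands between C2 and N5, and C8 between C1 and C2. As its zero a barrier has the separated molecules; a solvent model enters by single points alone, on the geometries optimised in the gas phase; the barriers told here are electronic energies, all at B3LYP-D3(BJ)/def2-SVP. This step's barrier is 2.4 kcal/mol in the gas phase and 6.9 kcal/mol in a conductor-like polarizable continuum model of acetonitrile: a change of +4.5 kcal/mol. Across the 217 steps counted in this class, the shift of the barrier has +2.2 kcal/mol as its median and +1.4 kcal/mol to +3.0 kcal/mol as the span of eight in ten; this step is one of the counted; it lies above that span. Where a further step of this class comes in, to get the barrier in the conductor-like model of acetonitrile, add 2.2 kcal/mol to the one in the gas phase, the margin being 0.8 kcal/mol (so far does the span reach from its median); no error of a continuum model is in that margin, only the spread of the shift. This step's barrier by the rule is 2.4 kcal/mol plus 2.2 kcal/mol, which is 4.6 kcal/mol, beside 6.9 kcal/mol computed in the conductor-like model of acetonitrile, and that leaves 2.3 kcal/mol, outside the margin; the barrier in the gas phase, left as it is, lies 4.5 kcal/mol from the value computed in the conductor-like model of acetonitrile.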